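As drawn in `[N-:2]=[N+:6]=[O:1].C[C:7]#[C:3]c1cccc(C#N)c1>>C[c:7]1[n:2][n:6][o:1][c:3]1-c1cccc(C#N)c1`, each reacting carbon of the alkyne carries one group: C7 bears a methyl group, and C3 bears a phenyl ring with a cyano group meta to the triple bond. Neither alkyne carbon carries a hydrogen. In the other reactant, `[N-:2]=[N+:6]=[O:1]`, the reacting atoms are the two ends of a three-atom chain, O1 at one end and N2 at the other, with N6 between them. N6 carries the positive formal charge and N2 the negative one, and neither O1 nor N2 bears a substituent.

The step drawn here, read from left to right, is a 1,3-dipolar cycloaddition of nitrous oxide to an alkyne.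

The product, `C[c:7]1[n:2][n:6][o:1][c:3]1-c1cccc(C#N)c1`, is one neutral molecule built on a five-membered ring of two carbons, two nitrogens and one oxygen. Two bonds are new on the product side: O1-C3, which joins the oxygen end of nitrous oxide to the aryl-bearing carbon, and N2-C7, which joins the nitrogen end to the methyl-bearing carbon. No bond is gone outright in the drawing. C3-C7 is drawn triple in the alkyne and stands in the product as a bond between two ring carbons, and O1-N6 and N6-N2 are ring bonds of the product as well.

By reaction energy is meant the difference between the separate, relaxed molecules of the two sides; all energies are electronic energies in the gas phase; only the level of the energy changes: the geometries are those of B3LYP-D3(BJ)/def2-SVP. For this step the calculation gives a reaction energy of -42.8 kcal/mol at B3LYP-D3(BJ)/def2-SVP and of -37.0 kcal/mol at B3LYP-D3(BJ)/def2-TZVP, a shift of +5.8 kcal/mol. In this class, with 56 steps counted, the shift has a median of +5.8 kcal/mol, eight of ten from +5.3 kcal/mol to +6.7 kcal/mol; this step, one of those counted, lies inside that span. For a further step of this class, add 5.8 kcal/mol to the value at B3LYP-D3(BJ)/def2-SVP, and the result estimates its reaction energy at B3LYP-D3(BJ)/def2-TZVP, with a margin of 0.9 kcal/mol (how far the span above reaches from its median); what the margin covers is the shift's spread among the counted steps, not the error of either level. On this step -42.8 kcal/mol plus 5.8 kcal/mol gives -37.0 kcal/mol, which is the value computed at B3LYP-D3(BJ)/def2-TZVP to the tenth.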